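This case starts at the reactant end of the path, with an open chain that carries a methylene end at one terminus and a phenyl group at the other, and the step under discussion is drawn as `COC(OC)[C:6](=[CH2:1])[N-:5][N+:4]#[C:7]c1ccccc1>>COC(OC)[C:6]1=[N:5][N:4]=[C:7](c2ccccc2)[CH2:1]1`. The step drawn here, read from left to right, is a 1,5-electrocyclisation of an N-vinyl nitrile imine.

In the left-hand structure, C6 is doubly bonded to C1 and singly bonded to N5, and it also carries a carbon with two methoxy groups. N5 is drawn with a minus sign and N4 with a plus sign. N4 is triply bonded to C7, and C7 carries the phenyl group. C1 and C7, the two ends of this chain of atoms, share no bond on the left.

The right-hand structure holds a five-membered ring with its two nitrogen atoms adjacent. C7-C1 is the one new bond, and it closes that ring. In the same step C6-C1 drops to a single bond and N5-C6 rises to a double bond. C7-N4 is drawn triple on the left and double on the right. The phenyl group stays on C7, the carbon with the two methoxy groups stays on C6, and C1 remains a methylene in the ring.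

The drawing thus fixes which bonds are concerned; where and at what energy the change takes place is a matter for the calculation. For what comes next, energies are given in electronic energy at B3LYP-D3(BJ)/def2-SVP in the gas phase, unless something else is named, and a barrier is counted from the minimum at the reactant end of the path. In the same way, the bond orders are of Wiberg's kind, in the IAO basis.

Along the path the bonds change in one stage. Where does the transition state lie? The transition state lies at 33% of the stretch of the path in which the bonds change. How high does the energy stand there? The calculation finds a barrier in electronic energy above the minimum at the reactant end of the path at B3LYP-D3(BJ)/def2-SVP in the gas phase that comes to 17.5 kcal/mol. Beside it stands a barrier in electronic energy above the minimum at the reactant end of the path at ωB97M-V/def2-TZVP//B3LYP-D3(BJ)/def2-SVP in the gas phase that comes to 13.7 kcal/mol.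

How far has the bond change come at that saddle point? Judged by how far the bond change has come at the transition state, 28% (under 40% early, over 60% late), the transition state is early; the per cent of the stretch says where it lies on the way, which is another measure. At which point of the stretch is the new bond C7-C1 half changed? C7-C1 is half changed at 49% of the stretch of the path in which the bonds change.

C7 and C1 are the atoms to look at here. 49% into the stretch of the path in which the bonds change, the electronic energy at B3LYP-D3(BJ)/def2-SVP in the gas phase stands at 14.5 kcal/mol above the minimum at the reactant end of the path; C7-C1 is 2.21 Å long (bond order 0.54). C7-C1 remains the bond to look at. 95% into that stretch the energy stands at -19.0 kcal/mol; C7-C1 is 1.69 Å long (bond order 0.94).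

The point at 95% of that stretch is not the path's end: its energy stands 19.9 kcal/mol above the minimum at the product end of the path. For the whole step, the calculation gives a reaction energy of -38.9 kcal/mol in electronic energy between the minima at the two ends of the path at B3LYP-D3(BJ)/def2-SVP in the gas phase. This step's reaction energy is better taken from ωB97M-V/def2-TZVP, which on the same geometries gives -50.4 kcal/mol.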